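In `[H]/[N:8]=[CH:5]/[C:10](C)=[C:2]=[NH:6].C=[CH2:3]>>[H]/[N:6]=[C:2](\[C:10](C)=[CH:5]/[NH2:8])[CH:3]=C` the bonds to be made are C2-C3 and N8-H3, and the bond to be broken is C3-H3. A carbon-carbon bond forms, a hydrogen-nitrogen bond forms, a carbon-hydrogen bond breaks, a carbon-carbon single bond becomes a double bond, a carbon-carbon double bond becomes a single bond and a carbon-nitrogen double bond becomes a single bond: this pattern the step shares with the other members of its class, steps that start from two molecules, all from a public data set, all recomputed at one level. For the class it counts which bonds change and which of them share an atom, nothing else in the molecules; no member has more than 9 non-hydrogen atoms.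

The first molecule is a chain of five heavy atoms, N8, C5, C10, C2 and N6, with a methyl group on C10. One end of the chain is an imine: N8 bears one hydrogen and is double-bonded to C5, which also bears one hydrogen. The other end is a ketenimine unit: C10 is double-bonded to C2, and C2 is double-bonded to N6, which bears one hydrogen. A single bond joins C5 to C10. The second molecule is ethylene, in which C3 bears H3 and a second hydrogen and is double-bonded to a methylene end. C2-C3 forms between the central carbon of the ketenimine unit and the ethylene carbon, C3-H3 breaks at that same ethylene carbon, and N8-H3 forms at the imine nitrogen. N8-C5 drops to a single bond, C10-C5 rises to a double bond, and C2-C10 drops to a single bond. At the saddle point six of the seven named atoms, C2, C3, H3, N8, C5 and C10, form a ring, and N6 lies outside it. In the product C3 is the inner carbon of a vinyl group on C2, and N8 is an amino nitrogen with two hydrogens, attached to C5.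

One level throughout, B3LYP-D3(BJ)/def2-SVP, geometries and harmonic frequencies included; 298.15 K, ideal gases at 1 atm each; in this class two molecules meet at the saddle point; each barrier is taken from the separated molecules. From electronic to Gibbs free energy a barrier adds three changes: zero-point energy, thermal enthalpy, and entropy times minus the temperature. The electronic barrier of this step, 32.0 kcal/mol, becomes 42.7 kcal/mol in free energy: the correction amounts to +10.7 kcal/mol. Taken alone the entropy term amounts to +11.9 kcal/mol; joining two freely moving molecules into one unit at the saddle point trades translation and rotation for vibration. Counted over 48 of the class's steps, the correction has a median of +10.1 kcal/mol; the middle four fifths reach from +8.0 kcal/mol to +11.2 kcal/mol; the step told here lies inside that range. A margin of 2.1 kcal/mol around the electronic barrier plus 10.1 kcal/mol took in at least four in five of these steps: keep it for a further step. On this step the rule predicts 42.1 kcal/mol, the calculation finds 42.7 kcal/mol, 0.6 kcal/mol away, inside the margin. With the geometries unchanged, a better level, ωB97M-V/def2-TZVP, gives this step an electronic barrier of 41.2 kcal/mol.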